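`c1ccc([C:8]2=[CH:2][C:3](=[O:10])[C:5](=[O:4])[O:9]2)cc1>>c1ccc([C:8]([CH:2]=[C:3]=[O:10])=[O:9])cc1.[C-:5]#[O+:4]`

`Cl[C:8]1=[CH:2][C:3](=[O:10])[C:5](=[O:4])[O:9]1>>Cl[C:8]([CH:2]=[C:3]=[O:10])=[O:9].[C-:5]#[O+:4]`

Read from left to right, both reactions drawn here are of one class: each is a loss of carbon monoxide from a furan-2,3-dione to an alpha-oxoketene.

Both reactions start from the same ring and break it in the same places. The ring has five members, one of them oxygen, and carries two carbonyl groups on neighbouring carbons. Going round it, O9 is joined to the carbonyl carbon C5, which bears O4; C5 is joined to the other carbonyl carbon, C3, which bears O10; C3 is joined to C2, the one ring carbon with a hydrogen; C2 is double-bonded to C8; and C8 is joined to O9. In both reactions O9-C5 and C5-C3 break, and no bond forms between atoms that were not already joined. C5 leaves with O4 as carbon monoxide, one of the two products. The rest of the ring opens into a chain, the other product. In that chain O9-C8 rises to a double bond, C2-C8 drops to a single bond and C3-C2 rises to a double bond, leaving C2, C3 and O10 as the ketene end; in the carbon monoxide C5-O4 rises to a triple bond. The one group that changes stands on C8: a phenyl ring in the phenyl member, a chlorine atom in the chloro member. C8 is next to O9, whose bond to C5 breaks, and in the chain C8 is the carbonyl carbon that bears the group.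

Every barrier below is an electronic energy at B3LYP-D3(BJ)/def2-SVP; either member's barrier starts from the reactant at its lowest located minimum; one set of geometries, from the gas phase, serves both media; at 1.0 kcal/mol or less a gap counts as too close to call. For the phenyl member the barrier in the gas phase is 28.5 kcal/mol, for the chloro member it is 17.6 kcal/mol; the gap is 10.9 kcal/mol, and the lower barrier is the chloro member's. In a conductor-like polarizable continuum model of acetonitrile one finds a barrier of 32.0 kcal/mol for the phenyl member and of 19.7 kcal/mol for the chloro member; the gap is 12.3 kcal/mol, and the lower barrier is the chloro member's. Going from the gas phase to the conductor-like model of acetonitrile, the barrier of the phenyl member moves by +3.5 kcal/mol, that of the chloro member by +2.1 kcal/mol; with its sign, as the chloro member's barrier less the phenyl member's, the gap reads -10.9 kcal/mol and then -12.3 kcal/mol: a move of 1.4 kcal/mol. Among 345 counted pairs that 238 reactions of the class form, the sizes of the moves have these medians: 3.0 kcal/mol for a barrier, 0.4 kcal/mol for a gap; for eight of ten gaps the move is 0.9 kcal/mol or less; of the 196 pairs whose gap is called in the gas phase, the order is kept in the conductor-like model of acetonitrile by 183, turned round by none and too close to call for 13; this pair is one of those counted. Turning to a further pair of the class, carry the gap over from the gas phase to the conductor-like model of acetonitrile unchanged and allow 0.9 kcal/mol, which covers eight cases of ten; a barrier by itself moves by 3.0 kcal/mol in the median, at least twice as far as a gap (0.4 kcal/mol); these numbers leave aside how near the continuum model comes to the truth. Worked on this pair: a move of 1.4 kcal/mol, beyond the 0.9 kcal/mol that eight of ten keep; the chloro member has the lower barrier in the gas phase and in the conductor-like model of acetonitrile alike: the order holds.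

How often such an estimate holds was counted on some computed cases of the class; for further cases it may hold less often.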